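`N#C/[CH:8]=[CH:5]/[CH:1]=[CH2:7].O=[N+]([O-])[C:6]#[C:2]C(F)(F)F`

Notes to self. Fixed in both reactions: the partner `O=[N+]([O-])[C:6]#[C:2]C(F)(F)F`, with a nitro group on C6 and a trifluoromethyl group on C2, and a four-carbon chain with a methylene end at C7. The cyano member as drawn: `N#C/[CH:8]=[CH:5]/[CH:1]=[CH2:7].O=[N+]([O-])[C:6]#[C:2]C(F)(F)F>>N#C[C@@H:8]1[CH:5]=[CH:1][CH2:7][C:6]([N+](=O)[O-])=[C:2]1C(F)(F)F`. Two bonds form, C7-C6 and C8-C2. C7-C1 drops to a single bond, C5-C8 drops to a single bond, C2-C6 drops from a triple to a double bond, and C1-C5 rises to a double bond. The drawn product has a six-membered ring running through C8, C5, C1, C7, C6 and C2.

The one change is the group on C8: a cyano group in `[CH2:7]=[CH:1]/[CH:5]=[CH:8]/C#N`, a methyl group in `[CH2:7]=[CH:1]/[CH:5]=[CH:8]/C`. C8 gains a bond in this step. The varied group sits directly on a reacting atom. What does that change do to the barrier? Convention for these notes: unless something else is named, barriers are counted from the separated molecules and given in electronic energy, in the gas phase, at ωB97M-V/def2-TZVP//B3LYP-D3(BJ)/def2-SVP. In the calculation, going from the methyl member to the cyano member raises the barrier in electronic energy above the separated molecules at ωB97M-V/def2-TZVP//B3LYP-D3(BJ)/def2-SVP in the gas phase by 4.9 kcal/mol, from 8.5 kcal/mol to 13.4 kcal/mol.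

Now the two transition states, taken side by side. For what comes next, by bond order is meant the Wiberg bond order in the IAO basis, by charge the IAO charge, at B3LYP-D3(BJ)/def2-SVP. Position on the path, for both: the transition state is early in both members. The varied group stands on C8. The bond to ask about is C8-C2, joining the carbon with the varied group to the carbon with the trifluoromethyl group. Then comes C7-C6, joining the methylene end to the carbon with the nitro group. How far has each come, and what charge sits on C6? The two members are about the same in the share of its change in bond order that C7-C6 has made, the share of its change in bond order that C8-C2 has made and the charge on C6, all at the transition state.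

Next, the charges on the other reacting carbons. On C8, the atom with the varied group, the charge on C8 at the transition state of the methyl member, -0.07 e, is more positive than that at the transition state of the cyano member, -0.15 e. At C7, the methylene end of the chain, the charge on C7 at the transition state of the cyano member, -0.23 e, is more positive than that at the transition state of the methyl member, -0.26 e. And for C2, the atom that C8 bonds to, the calculation has a charge of -0.09 e on C2 at the transition state of the cyano member and a charge of -0.11 e on C2 at the transition state of the methyl member.

Where does the step end? The reaction energy in electronic energy between the separate, relaxed molecules of the two sides at ωB97M-V/def2-TZVP//B3LYP-D3(BJ)/def2-SVP in the gas phase for the cyano member, -77.6 kcal/mol, is higher than that for the methyl member, -84.7 kcal/mol. Finally, a second pair of barriers to set beside the first: the barrier in electronic energy above the separated molecules at B3LYP-D3(BJ)/def2-SVP in the gas phase for the cyano member, 7.7 kcal/mol, is higher than that for the methyl member, 2.7 kcal/mol.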